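Start with the drawn reactant, `FC(F)(F)[C:9]([S:7][CH2:5][CH:3]=[CH2:6])=[CH2:4]`. C9 carries a trifluoromethyl group, the sulfur S7 and a double bond to the methylene end C4. S7 is joined through the methylene C5 to an allyl group, whose other end is the methylene C6. In the product `FC(F)(F)[C:9](=[S:7])[CH2:4][CH2:6][CH:3]=[CH2:5]` the sulfur sits on C9 alone. On the way C4-C6 forms and S7-C5 breaks. C9-S7 rises to a double bond, as does C5-C3. C4-C9 drops to a single bond, as does C3-C6. At the transition state the reacting atoms form a ring of six atoms, a chair.

How high is the climb? The forecaster reasoned that the sulfur-carbon bond is weak and gives up little on breaking, so that the barrier should lie below that of an allyl vinyl ether. It expected the trifluoromethyl group to work against the thiocarbonyl character growing at C9 and to push the barrier up somewhat. For the reaction energy, the forecaster argued that the new carbon-sulfur pi bond is weak and that the trifluoromethyl group beside it would take away some of the gain. It expected a mildly exothermic step.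

A word on bookkeeping: barriers are counted from the reactant at its lowest located minimum; unless something else is named they are given in electronic energy, in the gas phase, at ωB97M-V/def2-TZVP//B3LYP-D3(BJ)/def2-SVP. For this saddle point the calculation finds a barrier of 23.3 kcal/mol in electronic energy above the reactant at its lowest located minimum at ωB97M-V/def2-TZVP//B3LYP-D3(BJ)/def2-SVP in the gas phase. Concerning the height, the blind forecast of 26.0 kcal/mol for the barrier in electronic energy above the reactant at its lowest located minimum at ωB97M-V/def2-TZVP//B3LYP-D3(BJ)/def2-SVP in the gas phase lies 2.7 kcal/mol over the calculated value. Between the two sides there is a reaction energy of 0.1 kcal/mol in electronic energy between the separate, relaxed molecules of the two sides at ωB97M-V/def2-TZVP//B3LYP-D3(BJ)/def2-SVP in the gas phase. The blind forecast of -7.0 kcal/mol for the reaction energy in electronic energy between the separate, relaxed molecules of the two sides at ωB97M-V/def2-TZVP//B3LYP-D3(BJ)/def2-SVP in the gas phase lies 7.1 kcal/mol under the calculated value.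

The same saddle point can be quoted in other kinds of energy. For the zero-point step, going from electronic energy to electronic energy with zero-point energy at B3LYP-D3(BJ)/def2-SVP in the gas phase moves the barrier, counted from the reactant at its lowest located minimum, by 0.1 kcal/mol, which counts as about the same. Next, going from electronic energy to enthalpy at B3LYP-D3(BJ)/def2-SVP in the gas phase moves the barrier, counted from the reactant at its lowest located minimum, by 0.8 kcal/mol, which counts as about the same. For the free energy, going from electronic energy to free energy (harmonic, 1 atm) at B3LYP-D3(BJ)/def2-SVP in the gas phase raises the barrier, counted from the reactant at its lowest located minimum, by 1.5 kcal/mol. With the low modes treated after Grimme, the result is a barrier of 24.1 kcal/mol in free energy (low modes after Grimme, 1 atm) above the reactant at its lowest located minimum at ωB97M-V/def2-TZVP//B3LYP-D3(BJ)/def2-SVP in the gas phase. The standard state of a free energy for dissolved species is a fixed concentration of one mole per litre for every species, where a gas is referred to a fixed pressure. In that convention the optimised structures yield a barrier of 24.8 kcal/mol in free energy (harmonic, 1 M) above the reactant at its lowest located minimum at ωB97M-V/def2-TZVP//B3LYP-D3(BJ)/def2-SVP in the gas phase.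

There is also the starting point of the count. Counted from the end of the path itself, the climb comes out as a barrier of 23.3 kcal/mol in electronic energy above the minimum at the reactant end of the path at ωB97M-V/def2-TZVP//B3LYP-D3(BJ)/def2-SVP in the gas phase.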